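Which bonds have to be made and broken in `C[S@:8](=[O:7])[S:2][CH2:1]c1ccoc1>>C[S:8][OH:7].c1cc([CH:1]=[S:2])co1`, and what is each molecule on the two sides?

H1-O7 is the new bond, while H1-C1 and S2-S8 break. As drawn, from left to right, this step is a syn elimination of a thiosulfinate over five centres, giving a thiocarbonyl compound and a sulfenic acid. The left side holds one molecule, `C[S@:8](=[O:7])[S:2][CH2:1]c1ccoc1`. Its S8 carries a methyl group, the oxygen O7 through a double bond, and S2, and S8 is drawn as a stereocentre. S2 links S8 to C1, a methylene carbon. The other partner of C1 is a furan ring, joined through a ring carbon that has no bond to the ring oxygen. The right side holds two molecules. The sulfenic acid `C[S:8][OH:7]` has its methyl group on S8, and S8 is bonded to the hydroxyl oxygen O7; S8-O7 drops to a single bond, and S8 is no stereocentre as drawn here. The thiocarbonyl compound `[S:2]=[CH:1]c1ccoc1` has C1 bearing the furan ring, one hydrogen and S2, and C1-S2 rises to a double bond. H1 passes from C1 to O7, and the ring at the transition state has five atoms: C1, S2, S8, O7 and H1.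

One set of geometries, optimised at B3LYP-D3(BJ)/def2-SVP, serves both levels; each reaction energy is taken between the separate, relaxed molecules of the two sides; electronic energies in the gas phase are used throughout. The reaction energy of this step is 11.6 kcal/mol at B3LYP-D3(BJ)/def2-SVP, 17.7 kcal/mol at ωB97M-V/def2-TZVP; the shift is +6.1 kcal/mol. Over 96 counted steps of this class, the median shift is +4.5 kcal/mol and eight of ten fall between +2.8 kcal/mol and +6.2 kcal/mol; this step, one of those counted, lies inside that span. Given a further step of the class, add 4.5 kcal/mol to the value at B3LYP-D3(BJ)/def2-SVP, and the result estimates that step's reaction energy at ωB97M-V/def2-TZVP, usually to within 1.7 kcal/mol, as far as that span reaches from the median; the margin is on the shift between the two levels alone, not on how accurate either level is. Worked on this step, 11.6 kcal/mol plus 4.5 kcal/mol makes 16.1 kcal/mol; the value computed at ωB97M-V/def2-TZVP is 17.7 kcal/mol, 1.6 kcal/mol away, inside the margin; the rule aside, 6.1 kcal/mol separates the value at B3LYP-D3(BJ)/def2-SVP from the value at ωB97M-V/def2-TZVP.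

How often such an estimate holds was counted on some computed cases of the class; for further cases it may hold less often.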